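`C[C:2]#[C:6]C.Fc1c(F)c(F)c([S:8][OH:4])c(F)c1F>>C/[CH:2]=[C:6](\C)[S@:8](c1c(F)c(F)c(F)c(F)c1F)=[O:4]`

`C[C:2]#[C:6]C.CC(C)C[S:8][OH:4]>>CC(C)C[S@:8](/[C:6](C)=[CH:2]/C)=[O:4]`

Taken from left to right as drawn, each of the two reactions is a syn addition of a sulfenic acid to an alkyne over five centres, giving the vinyl sulfoxide.

The single change between the two reactions is the group on S8: a pentafluorophenyl group in the pentafluorophenyl member, an isobutyl group in the isobutyl member. On the left-hand side of each reaction stand two separate molecules. One is the alkyne, with a triple C2-C6 bond and a methyl group on each of C2 and C6. The other is the sulfenic acid, in which S8 bears the varied group and O4, and O4 bears H4. On the right-hand side stands one molecule, the vinyl sulfoxide, in which S8 bears the varied group, O4 and C6. In both members the right-hand side has two bonds that the left-hand side lacks, C2-H4 and C6-S8, and the O4-H4 bond is gone. The C2-C6 bond is double on the right-hand side, and the bond from sulfur to oxygen, single on the left-hand side, is drawn double there. On either side of each reaction the varied group sits directly on S8, an atom whose bonds change. The pentafluorophenyl group is joined to S8 through a ring carbon, and its five fluorine atoms stand on the remaining ring carbons, away from the reacting atoms. The isobutyl group is joined to S8 through its methylene carbon; next to that carbon comes the branching carbon with its two methyl groups, also away from the reacting atoms.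

Two reaction energies within 1.0 kcal/mol of each other are too close to call; otherwise the more negative one is named as the lower; reactants and products keep their gas-phase structures, and the solvent model is applied to these in a single-point calculation; either member's reaction energy is a difference between the separate, relaxed molecules of the two sides: right-hand side less left-hand side; the level B3LYP-D3(BJ)/def2-SVP and electronic energy are common to the four reaction energies. For the reaction energy in the gas phase the calculation returns -19.3 kcal/mol for the pentafluorophenyl member and -22.8 kcal/mol for the isobutyl member: a difference of 3.5 kcal/mol, and the isobutyl member lies lower. The pentafluorophenyl member has a reaction energy of -19.2 kcal/mol in a conductor-like polarizable continuum model of acetonitrile, the isobutyl member one of -22.5 kcal/mol: the isobutyl member is lower in reaction energy by 3.3 kcal/mol. The isobutyl member's reaction energy less the pentafluorophenyl member's equals the energy of an exchange on paper, in which the isobutyl member's reaction runs forwards and the pentafluorophenyl member's backwards. Between the gas phase and the conductor-like model of acetonitrile the shifts in reaction energy are +0.1 kcal/mol for the pentafluorophenyl member, +0.3 kcal/mol for the isobutyl member; the difference between the two changes by 0.2 kcal/mol, from -3.5 kcal/mol to -3.3 kcal/mol. The count for this class covers 279 pairs built from 200 reactions: this change of medium shifts a reaction energy by 0.9 kcal/mol and the difference within a pair by 0.5 kcal/mol, median sizes; in eight pairs out of ten the difference changes by at most 1.0 kcal/mol; of 191 pairs with a lower member in the gas phase, that member is still the lower in the conductor-like model of acetonitrile in 176, the other one in none, and the call is too close in 15; this pair is one of the pairs counted for the class. Looking ahead to the next pair of this class, the difference in the conductor-like model of acetonitrile can be put equal to the one in the gas phase, a rule that is off by 1.0 kcal/mol or less eight times out of ten; in 176 of the 191 ranked pairs the lower member stays the same; single reaction energies are shifted more, but less than twice as much: 0.9 kcal/mol against 0.5 kcal/mol in the median; the 1.0 kcal/mol reflects how the differences scatter, not how accurate the continuum model is. Held against that rule, this pair's difference changes by 0.2 kcal/mol, within the rule's 1.0 kcal/mol; the ranking is the same both times: the isobutyl member lies lower in the gas phase and in the conductor-like model of acetonitrile.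

How often such an estimate holds was counted on some computed cases of the class; for further cases it may hold less often.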